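`[CH2:8]=[NH+:7][CH2-:3].O=[N+]([O-])c1cccc([C:6]#[CH:9])c1`

Five atoms make up the ring in which the bonds change: C3, N7 and C8 from one partner, C9 and C6 from the other. A sceptic starts by checking them on the drawing. The step as drawn is `[CH2:8]=[NH+:7][CH2-:3].O=[N+]([O-])c1cccc([C:6]#[CH:9])c1>>O=[N+]([O-])c1cccc([C:6]2=[CH:9][CH2:8][NH:7][CH2:3]2)c1`. As drawn, from left to right, this step is a 1,3-dipolar cycloaddition of an azomethine ylide to an alkyne.

Take the left partner, `[CH2:8]=[NH+:7][CH2-:3]`, apart. N7 stands in the middle and carries the formal positive charge. C8 is joined to it by a double bond. C3 is joined to it by a single bond and carries the formal negative charge. C3 and C8 are thus the two carbon ends of this partner. The right partner, `O=[N+]([O-])c1cccc([C:6]#[CH:9])c1`, brings a triple bond between C6 and C9. C9 bears one hydrogen, and C6 bears the benzene ring with its nitro group.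

Now read the other side of the arrow with the same suspicion. In `O=[N+]([O-])c1cccc([C:6]2=[CH:9][CH2:8][NH:7][CH2:3]2)c1` C8 is bonded to C9 and C3 to C6, so two bonds form, C8-C9 and C3-C6. Each of them joins an end of the left partner to an end of the right partner. In the drawn product the new ring has five members. C8-N7 drops to a single bond. C6 and C9 stay joined, now by a double bond. N7 carries a hydrogen, and N7 and C3 carry no formal charge there.

The drawing says which bonds must change; it gives no height and no place on the path. Those have to come from the calculation, on its own terms. What follows is electronic energy at B3LYP-D3(BJ)/def2-SVP in the gas phase wherever nothing else is named, with each barrier counted from the complex of the two partners. The bond orders are of Wiberg's kind, in the IAO basis and the charges are IAO charges.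

How far apart do C8 and C9 stand, and C3 and C6, at the opening of the stretch, and what bond order does each pair show? At 1% of the stretch of the path in which the bonds change the electronic energy at B3LYP-D3(BJ)/def2-SVP in the gas phase is 0.9 kcal/mol above the complex of the two partners, with C8-C9 at 2.70 Å (bond order 0.11), C3-C6 at 2.83 Å (0.07).

How high is the barrier, counted at each of the two levels? The calculation gives a 1.6 kcal/mol barrier in electronic energy above the complex of the two partners at B3LYP-D3(BJ)/def2-SVP in the gas phase, and beside it a 2.9 kcal/mol barrier in electronic energy above the complex of the two partners at ωB97M-V/def2-TZVP//B3LYP-D3(BJ)/def2-SVP in the gas phase.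

Where on the stretch does that transition state lie? The transition state comes at 17% of the stretch of the path in which the bonds change. And is it early or late by the bond changes themselves? Judged by how far the bond changes have come at the transition state, 14% on average (under 40% early, over 60% late), the transition state is early; the per cent of the stretch says where it lies on the way, which is another measure. The path runs in one stage.

What do C8-C9 and C3-C6 show further along the stretch? At 51% of the stretch of the path in which the bonds change the electronic energy at B3LYP-D3(BJ)/def2-SVP in the gas phase is 12.0 kcal/mol below the complex of the two partners, with C8-C9 at 1.94 Å (bond order 0.70), C3-C6 at 2.31 Å (0.46). At 51% of that stretch the path is not yet at its end: the energy there lies 67.6 kcal/mol above the minimum at the product end of the path. The step has a -79.6 kcal/mol reaction energy in electronic energy between the minima at the two ends of the path at B3LYP-D3(BJ)/def2-SVP in the gas phase.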